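`[Pd:2]<-1([Br:5])(<-[CH2:6]=[CH2:1]1)([c:4]1ccccc1Cc1c(OC)cc(cc1)/C=C1/SC(S)=NC1=O)<-[C:3]1N(C(C)C)C=CN1C(C)C`

My organic partner is an aryl ring held on Pd2 through C4, and ethene sits on the same metal through C6 and C1. A methylene link runs from the ring carbon beside C4 to a methoxy benzene ring, and that ring carries a thiazolone arm. Here is the step, start to end: `[Pd:2]<-1([Br:5])(<-[CH2:6]=[CH2:1]1)([c:4]1ccccc1Cc1c(OC)cc(cc1)/C=C1/SC(S)=NC1=O)<-[C:3]1N(C(C)C)C=CN1C(C)C>>[Pd:2]<-12([Br:5])(<-[cH]3cccc([c:4]13[CH2:1][CH2:6]2)Cc1ccc(/C=C2/SC(=NC2=O)S)cc1OC)<-[C:3]1N(C=CN1C(C)C)C(C)C`. I need the code of the drawing first. Arrows mark ligand atoms that lend electrons to the metal, and arrows from neighbouring carbons stand together for one side-on hold. What else sits on the metal? The ligands on Pd2 at the start include a diisopropyl imidazolylidene carbene and bromide. The step is the shift of an aryl carbon from palladium to a bound alkene. Which bonds take part? In the drawing C4-C1 forms while Pd2-C1 breaks and Pd2-C4 loosens. Behind structures and energies stands the neural network potential OrbMol v2. Where do the groups sit across the metal? At the start C4 stands across Pd2 from Br5, at the end C6 from C3; rearranged forms were not examined. What about the turn of the alkene? At the start the alkene already lies near the plane of the other ligands, and the cost of turning it from an upright form is not counted.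

The forecaster was given the drawing, the kind of step, the method and a note on the starting form, and no number. The forecaster took the metal for a neutral square-planar palladium centre and reasoned that the strongly donating carbene opposite the alkene held that alkene weakly and gave it little back-donation, which favoured insertion. It judged that the alkene's place near the coordination plane hid little rotation cost and left the start near the reactive geometry. It thought the neutral charge and the electron-rich bromide made the metal less electrophilic than a cationic analogue, and it settled on a moderate barrier instead of a very low one. It reckoned that the benzylic group beside C4 crowded the metal, lifting the start a little while hindering the tilt of the aryl group, and that these effects nearly cancelled. It set the thiazolone arm aside as a spectator in the gas phase. It pictured a strong carbon-carbon sigma bond replacing the alkene pi bond and the palladium-aryl bond, with the side-on hold of C4 and its ring neighbour partly refilling the vacated site, and it called the product well stabilised and clearly downhill. At the transition state it pictured a fairly early to central crossing, with the forming bond still long and Pd2-C4 stretched only a little, the aryl carbon keeping strong contact with the metal as it moved.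

I take the geometry now. How far do the joining carbons travel? Before the step C4-C1 is 2.85 Å, at the saddle point 1.94 Å, after the step 1.52 Å. The guess for C4-C1 at the saddle point, 2.03 Å, lay 0.09 Å too long. What happens to the bond from the metal to the moving carbon? Pd2-C4 passes from 2.03 Å before the step to 2.13 Å at the saddle point. The guess for Pd2-C4 in the transition structure, 2.08 Å, came out 0.05 Å too short. And the alkene carbon that leaves the metal? Pd2-C1 is 2.35 Å before the step, 2.30 Å at the saddle point and 2.78 Å after the step. What does the alkene bond itself do? C6-C1 is 1.35 Å before the step, 1.43 Å in the transition structure and 1.53 Å after the step. How do the other contacts on the metal move? At the transition state Pd2-C6 is 2.08 Å, after the step 2.04 Å. Pd2-C3 measures 2.08 Å at the saddle, against 2.00 Å before the step and 2.13 Å after the step. Pd2-Br5 passes from 2.56 Å through 2.48 Å in the transition structure to 2.46 Å. What holds the metal at the end? The ring that moved stays on Pd2 at the end, side-on through C4 and its neighbour.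

OrbMol v2 imitates ωB97M-V/def2-TZVPD, and a small network taught at that level on similar steps corrected the electronic energies. Now I turn to the energies. Counting starts at the starting form, with gas-phase electronic energy. I read off a saddle point 17.7 kcal/mol above the start. A single initial conformer underlies the barrier. On the barrier the forecaster said 16.5 kcal/mol, which is 1.2 kcal/mol too low. Where does the step finish? Counted from the start, the final form is 7.1 kcal/mol lower. The step also carries a barrier of 24.8 kcal/mol for the way back. The guess of -14.0 kcal/mol for end minus start came out 6.9 kcal/mol too low.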